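How does this diazo compound join this imine, and how high is the barrier on the way?

Start with the groups on the reacting atoms, as the labelled reaction draws them: `CC(=O)[CH:6]=[N+:2]=[N-:7].C[C:5](C)=[N:9]C(F)(F)F>>CC(=O)[C@@H:6]1[N:2]=[N:7][N:9](C(F)(F)F)[C:5]1(C)C`.

As drawn, from left to right, this step is a 1,3-dipolar cycloaddition of a diazo compound to an imine.

Take the diazo compound, `CC(=O)[CH:6]=[N+:2]=[N-:7]`. Its carbon C6 carries one hydrogen and an acetyl group, with the carbonyl carbon of that group bonded directly to C6. C6 is double-bonded to N2, and N2 is double-bonded to N7, where the chain of three atoms ends. N2 bears a formal plus charge and N7 a formal minus charge. N7 carries no substituent at all.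

Now the imine, `C[C:5](C)=[N:9]C(F)(F)F`. Its carbon C5 carries two methyl groups and no hydrogen, and it is double-bonded to N9. N9 carries a trifluoromethyl group, so the three fluorine atoms stand on the carbon next to N9.

Next, pair the reacting atoms. The chain offers two ends, C6 and N7, and the imine offers two neighbouring atoms, C5 and N9. The labels tell which goes with which: carbon meets carbon and nitrogen meets nitrogen. The new bond C6-C5 forms, and the new bond N7-N9 forms. No bond breaks in this step. C6-N2 drops to a single bond, and C5-N9 drops to a single bond.

The product, `CC(=O)[C@@H:6]1[N:2]=[N:7][N:9](C(F)(F)F)[C:5]1(C)C`, holds a new ring of five atoms: C6, N2, N7, N9 and C5. It carries no formal charge. C6 now bears its hydrogen and acetyl group as a drawn stereocentre, C5 bears its two methyl groups, N9 bears its trifluoromethyl group, and N2 and N7 carry no substituent outside the ring.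

B3LYP-D3(BJ)/def2-SVP for energies, geometries and harmonic frequencies alike, ideal gases at 298.15 K and 1 atm each; in this class two molecules meet at the saddle point, and barriers count from the separated molecules. A Gibbs free energy of activation adds to the electronic barrier the changes in zero-point energy, thermal enthalpy and, times minus the temperature, entropy. This reaction's barrier: 17.8 kcal/mol in electronic energy, 33.8 kcal/mol in free energy; the correction is +16.0 kcal/mol. By itself the entropy term is +15.4 kcal/mol: two molecules that moved freely are one unit at the saddle point, and that motion is now vibration. 54 reactions of the class are counted: their median correction is +14.7 kcal/mol, and four of five run from +13.8 kcal/mol to +15.8 kcal/mol; here it lies over that range. For a further reaction of the class: its electronic barrier plus 14.7 kcal/mol, margin 1.1 kcal/mol: enough in at least four of five counted reactions. For this reaction the sum is 32.5 kcal/mol, the computed barrier 33.8 kcal/mol: a gap of 1.3 kcal/mol, outside the margin.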